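In `C[C:2](=[CH2:1])[C:8](c1ccc(C#N)cc1)=[N+:9]=[N-:4]>>C[C:2]1=[C:8](c2ccc(C#N)cc2)[N:9]=[N:4][CH2:1]1` one bond has to be made, C1-N4. The step drawn here, read from left to right, is a 1,5-electrocyclisation of a vinyldiazo compound to a 3H-pyrazole. No connection between two atoms is broken: C1-C2 drops to a single bond, and C2-C8 rises to a double bond. C8 and N9 are drawn doubly bonded on the reactant side and singly bonded on the product side. The reactant `[CH2:1]=[C:2](C)[C:8](=[N+:9]=[N-:4])c1ccc(C#N)cc1` is one open-chain molecule whose reacting atoms run in the order C1, C2, C8, N9, N4, with a formal positive charge on N9 and a formal negative charge on N4. C1 is a methylene end, and N4 is a terminal nitrogen that bears no substituent. The product `C[C:2]1=[C:8](c2ccc(C#N)cc2)[N:9]=[N:4][CH2:1]1` is one neutral molecule, a five-membered ring in which the two ends of that chain are joined, and the formal charges of the reactant are gone. C1 is now a saturated ring carbon with its two hydrogens. The methyl group stands on C2. The para-cyanophenyl group stands on C8, with the cyano group para to C8 on the benzene ring. For both reaction energies the reactant side's energy is taken off the product side's: a difference between the reactant and the product, each at its lowest located minimum; the class is one in which one molecule becomes another; the level is B3LYP-D3(BJ)/def2-SVP in the gas phase, for geometries and harmonic frequencies too; each species counts as an ideal gas at 1 atm, 298.15 K. This step has an electronic reaction energy of -10.4 kcal/mol; in free energy it stands at -8.6 kcal/mol: a correction of +1.8 kcal/mol. By itself the entropy term is +1.3 kcal/mol: no molecule is gained or lost, so little free motion is traded for vibration or back; zero-point energy and thermal enthalpy make up the other +0.5 kcal/mol of the correction. Whatever the class, over 14,077 computed steps in which one molecule becomes another, the largest with 26 non-hydrogen atoms, the corrections centre on a median of 0.0 kcal/mol, with four in five between -1.7 kcal/mol and +2.8 kcal/mol; without a class to go by, the estimate is the electronic reaction energy itself, give or take 2.8 kcal/mol. Set apart as this class, 97 counted steps show a median correction of +1.8 kcal/mol, with +1.0 kcal/mol to +2.4 kcal/mol for four in five; this step's own correction lies inside that range. Knowing the class sharpens the estimate: add 1.8 kcal/mol to the electronic reaction energy of a further step to reach the one in free energy, margin 0.8 kcal/mol, as far as that range reaches from the median; the two margins come from how far the corrections scatter; the error of the level itself is in neither. This step by the coarser rule: -10.4 kcal/mol unchanged, against -8.6 kcal/mol from the calculation, a gap of 1.8 kcal/mol, inside that rule's margin of 2.8 kcal/mol. With the class's median, -10.4 kcal/mol plus 1.8 kcal/mol, the estimate for this step, -8.6 kcal/mol, meets the computed value to the tenth; on this step the class's rule is the closer of the two.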